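Question: when `[CH:3]#[N+:7][NH-:6]` adds across the double bond of `CC(C)(C)/[CH:2]=[CH:4]/[N+](=O)[O-]`, which of the two orientations has which barrier, and what do the two transition states look like?

Begin with the groups as drawn. In the three-atom partner, C3 carries one hydrogen and is joined to N7, which bears the formal positive charge. N7 is joined to N6, which carries one hydrogen and the formal negative charge. In the alkene, C2 carries the tert-butyl group and C4 carries the nitro group, and the two groups stand trans across the double bond. The fork lies in which alkene carbon meets which end of the three-atom partner. On the nitro-bearing carbon at carbon path, C3-C4 forms and N6-C2 forms, giving `CC(C)(C)[C@@H:2]1[NH:6][N:7]=[CH:3][C@H:4]1[N+](=O)[O-]`. On the nitro-bearing carbon at nitrogen path, C3-C2 forms and N6-C4 forms, giving `CC(C)(C)[C@H:2]1[CH:3]=[N:7][NH:6][C@@H:4]1[N+](=O)[O-]`. Each product is a ring of five atoms. In each, the alkene double bond drops to a single bond, and the C3-N7 triple bond drops to a double bond.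

What would one expect from the structures alone? The forecaster reasoned that the nitro group would draw electron density mainly from the carbon next to its own, so that C2 should be the electrophilic site of the alkene. It thought that C3 should be the more strongly interacting end of a nucleophilic dipole, with N6 expected to be the weaker partner. The forecaster argued that pairing C3 with C2 and N6 with C4 would therefore give the lower barrier. It reasoned that both ends of the dipole bear only hydrogen, so that the tert-butyl group should not override this matching. The reversed orientation was expected to carry a penalty.

For the energies, the level is ωB97M-V/def2-TZVP//B3LYP-D3(BJ)/def2-SVP in the gas phase and the energies are given in electronic energy, unless something else is named; a barrier is counted from the separated molecules. On the question of which barrier lies below the other, the blind forecast that the nitro-bearing carbon at nitrogen path would have the lower barrier does not hold: the barrier in electronic energy above the separated molecules at ωB97M-V/def2-TZVP//B3LYP-D3(BJ)/def2-SVP in the gas phase on the nitro-bearing carbon at nitrogen path, 4.7 kcal/mol, is higher than that on the nitro-bearing carbon at carbon path, 3.3 kcal/mol. As to the size of the gap, the blind forecast of 4.0 kcal/mol for the gap by which the nitro-bearing carbon at nitrogen path would lie below the other, both barriers taken in electronic energy above the separated molecules at ωB97M-V/def2-TZVP//B3LYP-D3(BJ)/def2-SVP in the gas phase, came out 5.4 kcal/mol too large.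

Now each path to its saddle point, where the reacting atoms form a ring of five atoms. For what comes next, by bond order is meant the Wiberg bond order in the IAO basis, at B3LYP-D3(BJ)/def2-SVP. The optimised structure has C3-C4 at 2.37 Å and N6-C2 at 2.29 Å at the transition state of the nitro-bearing carbon at carbon path. Along this path C3-C4 has made 22% of its change in bond order, and N6-C2 has made 27% of its change in bond order. Turning to the other orientation, the saddle point shows C3-C2 at 2.24 Å and N6-C4 at 2.46 Å at the transition state of the nitro-bearing carbon at nitrogen path. There C3-C2 has made 31% of its change in bond order, and N6-C4 has made 18% of its change in bond order. On the position along the path, the transition state is early in both paths.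

The product side comes next: the reaction energy in electronic energy between the separate, relaxed molecules of the two sides at ωB97M-V/def2-TZVP//B3LYP-D3(BJ)/def2-SVP in the gas phase on the nitro-bearing carbon at carbon path, -67.8 kcal/mol, is higher than that on the nitro-bearing carbon at nitrogen path, -71.3 kcal/mol. At the level of the geometries themselves, the barrier in electronic energy above the separated molecules at B3LYP-D3(BJ)/def2-SVP in the gas phase on the nitro-bearing carbon at nitrogen path, 1.0 kcal/mol, and that on the nitro-bearing carbon at carbon path, 0.1 kcal/mol, are about the same.

The answer to the question: the nitro-bearing carbon at carbon path is favoured over the nitro-bearing carbon at nitrogen path, of the paths computed, and in the calculation the barrier in electronic energy above the separated molecules at ωB97M-V/def2-TZVP//B3LYP-D3(BJ)/def2-SVP in the gas phase of the nitro-bearing carbon at carbon path lies 1.4 kcal/mol below that of the nitro-bearing carbon at nitrogen path.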